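The forecaster could see two drawn structures, the list of bonds that change, and the name of the method and the medium. It could see no energy, no length and no charge from any calculation.

What do the structures say? The reaction is `CC[S-:4].CC(C)(C)[CH2:5][Br:7]>>CC[S:4][CH2:5]C(C)(C)C.[Br-:7]`. An ethyl group carries a sulfur atom with a formal negative charge, S4. The other molecule has a methylene carbon, C5, joined to bromine Br7 and to a quaternary carbon with three methyl groups. S4-C5 forms and C5-Br7 breaks, and bromide leaves with the charge. For the names used from here on, partner A is `CC[S-:4]`, which bears S4, and partner B is `CC(C)(C)[CH2:5][Br:7]`, which bears C5 and Br7.

How did the forecast reach its barrier? The forecaster reasoned that a charged, polarizable sulfur and a good leaving group should make the electronic side of the step easy. It thought that the three methyl groups next to C5 would stand in the region the sulfur has to cross. The forecaster concluded that this should push the barrier up against an unbranched primary bromide. It also reasoned that the barrier would be counted from an ion-dipole pair lying under the free molecules.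

How did it reach its lengths and the look of the saddle point? The forecaster argued that both partial bonds would stretch to make room for the methyl groups. It expected bond making and bond breaking to be roughly in balance, a central transition state.

Now the calculated geometry, bond by bond. The optimised saddle point has S4-C5 measuring 2.81 Å at the transition state. For this forming bond, the forecast of 2.50 Å for S4-C5 is 0.31 Å shorter than the calculated value.

What of the bond to bromine? Its starting value is C5-Br7 measuring 2.00 Å at the reactant end of the path, and the saddle point has C5-Br7 measuring 2.49 Å at the transition state. The forecast of 2.55 Å for C5-Br7 is 0.06 Å longer than the calculated value and counts as a hit.

Are the three reacting atoms in line? The calculation finds an angle S4-C5-Br7 of 140° at the transition state.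

How high is the climb? A convention comes in here: unless something else is named, an energy here is an electronic energy at ωB97M-V/def2-TZVP on geometries from B3LYP-D3(BJ)/ma-def2-SVP (with p functions on hydrogen) in a conductor-like polarizable continuum model of acetonitrile, and a barrier is counted from the complex of the two partners; the geometries were optimised in that medium too. Counted from the free molecules, the 0.1 kcal/mol of electronic energy to distort partner A, the 17.6 kcal/mol of electronic energy to distort partner B and the electronic interaction energy of -7.3 kcal/mol between them add up to the barrier of 10.4 kcal/mol in electronic energy above the separated molecules at B3LYP-D3(BJ)/ma-def2-SVP (with p functions on hydrogen) in a conductor-like polarizable continuum model of acetonitrile. From the complex, the computed climb is a barrier of 18.3 kcal/mol in electronic energy above the complex of the two partners at ωB97M-V/def2-TZVP//B3LYP-D3(BJ)/ma-def2-SVP (with p functions on hydrogen) in a conductor-like polarizable continuum model of acetonitrile. On this height, the blind forecast of 24.0 kcal/mol for the barrier in electronic energy above the complex of the two partners at ωB97M-V/def2-TZVP//B3LYP-D3(BJ)/ma-def2-SVP (with p functions on hydrogen) in a conductor-like polarizable continuum model of acetonitrile lies 5.7 kcal/mol over the calculated value.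

Where along the change of bonding does the saddle point lie? One more convention is needed: bond orders are Wiberg bond orders in the IAO basis and charges are IAO charges, at B3LYP-D3(BJ)/ma-def2-SVP (with p functions on hydrogen). In these terms S4-C5 has made 33% of its change in bond order at the transition state, and C5-Br7 has made 49% of its change in bond order. Over both bonds, the two forming and breaking bonds have made 41% of their change in bond order on average. As to the position of the saddle point, the blind forecast that the transition state would be central holds: this is a central transition state.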